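A: Look at `CO[CH:1](OC)[C:3](=O)[N:4]=[N+:7]=[N-:9]`. C1 carries two methoxy groups and one hydrogen, and it is joined to the carbonyl carbon C3. C3 is bonded to N4, the start of a chain of three nitrogens, with a formal positive charge on N7 and a formal negative charge on N9.

B: And what happens to that chain?

A: The step is `CO[CH:1](OC)[C:3](=O)[N:4]=[N+:7]=[N-:9]>>CO[CH:1](OC)[N:4]=[C:3]=O.[N:7]#[N:9]`. The group on C1 moves from carbon to nitrogen: C1-N4 forms, C1-C3 breaks and N4-N7 breaks. C3-N4 rises to a double bond. N7 and N9 leave as `N#N`, and the other product is `COC(N=C=O)OC`. So two bonds break and one forms, all in the same step.

B: Where do the structures come from?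

A: The saddle point and the minima on both sides were optimised at B3LYP-D3(BJ)/def2-SVP. Every other level here is a single point on those geometries.

B: Then two things are open. How high is the barrier at the geometry's own level? And how far does the number differ at each of the single points?

A: For the numbers, energies are given in electronic energy at B3LYP-D3(BJ)/def2-SVP in the gas phase, unless something else is named, and a barrier is counted from the reactant at its lowest located minimum. The calculation finds a barrier of 33.9 kcal/mol in electronic energy above the reactant at its lowest located minimum at B3LYP-D3(BJ)/def2-SVP in the gas phase.

B: And the single points, one at a time?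

A: The first of them yields a barrier of 29.6 kcal/mol in electronic energy above the reactant at its lowest located minimum at B3LYP-D3(BJ)/6-31G(d)//B3LYP-D3(BJ)/def2-SVP in the gas phase. The second arrives at a barrier of 33.6 kcal/mol in electronic energy above the reactant at its lowest located minimum at M06-2X/6-31G(d)//B3LYP-D3(BJ)/def2-SVP in the gas phase.

B: Now the two sides of the step. What lies between them?

A: Between reactant and products stands a -51.6 kcal/mol reaction energy in electronic energy between the separate, relaxed molecules of the two sides at B3LYP-D3(BJ)/def2-SVP in the gas phase. The first single point yields a -52.2 kcal/mol reaction energy in electronic energy between the separate, relaxed molecules of the two sides at B3LYP-D3(BJ)/6-31G(d)//B3LYP-D3(BJ)/def2-SVP in the gas phase. The second arrives at a -57.2 kcal/mol reaction energy in electronic energy between the separate, relaxed molecules of the two sides at M06-2X/6-31G(d)//B3LYP-D3(BJ)/def2-SVP in the gas phase.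

B: Back to the barrier, then. Which way does each single point differ from the geometry's own level, and by how much?

A: Taking them in the same order, set against B3LYP-D3(BJ)/def2-SVP, B3LYP-D3(BJ)/6-31G(d)//B3LYP-D3(BJ)/def2-SVP lowers the barrier, counted from the reactant at its lowest located minimum, by 4.3 kcal/mol, both in electronic energy in the gas phase. For the second single point, set against B3LYP-D3(BJ)/def2-SVP, M06-2X/6-31G(d)//B3LYP-D3(BJ)/def2-SVP moves the barrier, counted from the reactant at its lowest located minimum, by 0.2 kcal/mol, which counts as about the same, both in electronic energy in the gas phase.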